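Bonds to make and break, read off the labels of `CS[c:8]1o[cH:2][cH:6][cH:3]1.C1CC1[CH:7]=[O:4]>>CS[C@@:8]12O[C@@H:2]([CH:6]=[CH:3]1)[O:4][C@H:7]2C1CC1`.

The step drawn here, read from left to right, is a hetero-Diels-Alder reaction of a diene with a heterodienophile.

The diene is `CS[c:8]1[cH:3][cH:6][cH:2]o1`, a furan with a methylthio group on C8. At the far end of the diene, C2 carries a hydrogen. The heterodienophile is `[O:4]=[CH:7]C1CC1`, cyclopropanecarbaldehyde: C7 is the formyl carbon, with a cyclopropyl group and a hydrogen on it, and O4 is its oxygen. Two bonds form: C8-C7 joins the substituted furan carbon to the formyl carbon, and C2-O4 joins the opposite end of the diene to the formyl oxygen. Nothing on the drawing breaks outright; what goes on the product side are double bonds. C8-C3 drops to a single bond. C6-C2 drops to a single bond. C7-O4 drops to a single bond. C3-C6 rises to a double bond. The two molecules end as one bridged bicycle, `CS[C@@:8]12[CH:3]=[CH:6][C@@H:2]([O:4][C@H:7]1C1CC1)O2`, with C8 and C2 as its bridgeheads. Three bridges link them: the furan oxygen, C3 with C6, and C7 with O4. The two-atom bridges make up a new six-membered ring. The methylthio group now stands on bridgehead C8, the cyclopropyl group on the neighbouring C7. The product is drawn with defined configurations at C8, C2 and C7.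

The class is one in which two molecules become one; the two reaction energies told here are taken between the separate, relaxed molecules of the two sides, as the product side's energy less the reactant side's; a single level serves throughout, B3LYP-D3(BJ)/def2-SVP in the gas phase, for geometries and harmonic frequencies too. This step has an electronic reaction energy of 8.5 kcal/mol; with zero-point energy it stands at 11.9 kcal/mol: a correction of +3.4 kcal/mol. Zero-point energy is what vibrations hold even at absolute zero; two molecules end as one, so free motion has turned into further vibrations, and the product side holds more zero-point energy. For the 22,029 computed steps of whatever class in which two molecules become one, the largest with 28 non-hydrogen atoms, the median of the corrections is +4.5 kcal/mol and four in five fall between +3.4 kcal/mol and +5.6 kcal/mol; for a similar step of a class not counted here: add 4.5 kcal/mol to its electronic reaction energy; margin 1.1 kcal/mol. That margin comes from the classes counted, most of them cycloadditions, and holds less often outside them. Counting this class alone, 648 steps give a median correction of +5.0 kcal/mol, four in five between +3.4 kcal/mol and +5.7 kcal/mol; this step lies at the lower end of that range. On a further step of the class the estimate of the reaction energy with zero-point energy is its electronic reaction energy plus 5.0 kcal/mol, give or take 1.6 kcal/mol, that range's farthest reach from its median; neither margin says how accurate a reaction energy is at this level: each measures the spread of the correction. On this step, by the count of molecules alone, 8.5 kcal/mol plus 4.5 kcal/mol gives 13.0 kcal/mol, 1.1 kcal/mol from the computed 11.9 kcal/mol: inside the count's margin of 1.1 kcal/mol. By the class's median, 8.5 kcal/mol plus 5.0 kcal/mol, the estimate for this step is 13.5 kcal/mol: a gap of 1.6 kcal/mol to the computed 11.9 kcal/mol, inside the class's margin of 1.6 kcal/mol; on this step the rule by the count of molecules is the closer of the two.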